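The bonds to be made and broken between the labelled atoms are those that separate the two sides of `O=[C:7]=[CH:8]/[CH:5]=[CH:9]\[CH:1]=[CH:3]/c1ccoc1>>O=[C:7]1[CH:8]=[CH:5][CH:9]=[CH:1][C@@H:3]1c1ccoc1`. As drawn, from left to right, this step is a six-electron ring closure of a dienylketene to a cyclohexa-2,4-dienone. The reactant is an open-chain ketene. Its terminal carbon C7 bears the oxygen atom and is joined by a double bond to C8. C5-C9 and C1-C3 are double bonds, and C3 bears one hydrogen and a furan ring. The furan ring is attached through a carbon that has no bond to the ring oxygen. Across C5-C9 the drawing places C8 and C1 cis to each other, and across C1-C3 it places C9 and the furan ring cis to each other. The product is a six-membered carbocyclic ketone with the furan ring as its substituent. One bond is new on the product side: C7-C3 forms and closes the ring. No bond is lost outright. C7-C8 drops to a single bond, as do C5-C9 and C1-C3, and C8-C5 and C9-C1 each rise to a double bond. C7, a ketene carbon on the left, is the ring's carbonyl carbon on the right. C3, doubly bonded on the left, is a saturated stereocentre on the right, drawn with one configuration. Both reaction energies are taken between the reactant and the product, each at its lowest located minimum, the reactant side's energy being taken off the product side's; throughout this class one molecule becomes another; geometries, harmonic frequencies and energies are all computed at B3LYP-D3(BJ)/def2-SVP in the gas phase. In electronic energy the reaction energy is -19.6 kcal/mol, with zero-point energy -17.8 kcal/mol: this step's correction comes to +1.8 kcal/mol. Every vibration keeps some energy even at absolute zero, its zero-point energy; the number of molecules stays the same, so no free motion is traded for vibration: the correction comes from vibrations that have grown stiffer or softer. Over 14,077 computed steps of every class in which one molecule becomes another (up to 26 non-hydrogen atoms), the corrections centre on a median of 0.0 kcal/mol, with four in five between -0.9 kcal/mol and +1.8 kcal/mol; where no class is known, nothing is added to the electronic reaction energy; keep a margin of 1.8 kcal/mol. For the 127 steps counted in this class alone the correction has a median of +1.8 kcal/mol and spans +1.6 kcal/mol to +2.3 kcal/mol in four cases of five; this step's own correction lies inside that range. Knowing the class sharpens the estimate: add 1.8 kcal/mol to the electronic reaction energy of a further step to reach the one with zero-point energy, margin 0.5 kcal/mol, that range's farthest reach from its median; it is the correction's spread that the margin measures: how accurate the reaction energy is at this level is another matter. This step by the coarser rule: -19.6 kcal/mol unchanged, against -17.8 kcal/mol from the calculation, a gap of 1.8 kcal/mol, inside that rule's margin of 1.8 kcal/mol. With the class's median, -19.6 kcal/mol plus 1.8 kcal/mol, the estimate for this step, -17.8 kcal/mol, meets the computed value to the tenth; here the class's rule comes nearer.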